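Look at the board with me: `C=C(C)[C:2]1=[CH:9][C:6](C)(C)[C:5]1=O>>C=C(C)[C:2](=[C:5]=O)[CH:9]=[C:6](C)C`. The forecaster pictured an electrocyclic opening of the ring straight away.

What can you read off the drawing yourself? The ring has four atoms: C2, C9, C6 and C5. C5 carries the oxygen, C6 carries two methyl groups, and C2 carries the isopropenyl group. The bond C6-C5 breaks, and the ring is gone. C2-C9 drops to a single bond, while C6-C9 and C5-C2 each rise to a double bond, so C5 and its oxygen end up as a ketene unit.

How high should the climb be? The forecaster reasoned that the isopropenyl group would end up conjugated with both the ketene and the C6-C9 double bond, but was mistaken about the latter, with which the group is only cross-conjugated. It thought that the transition state would already enjoy some of that delocalisation. The forecaster argued that the two methyl groups on C6 would stabilise the partial positive character developing there. It judged that these donor groups would lower the barrier a little relative to an unsubstituted ring.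

And what should the transition state look like? The forecaster pictured the breaking bond as stretched but not yet severed. It thought that the twisting of the ring would be part way through at that point, and it expected a central transition state. The forecaster guessed a length for C6-C5 from that same picture.

Now the calculation, and keep your eye on one thing at a time. The optimised structure has a single imaginary frequency of 569i cm-1. Where does the breaking bond stand? You start from a C6-C5 distance of 1.57 Å at the reactant end of the path and then come to a C6-C5 distance of 2.07 Å at the transition state. The forecast of 2.12 Å for C6-C5 came out 0.05 Å too long, which counts as a hit.

Does the path break into parts? Along the path the bonds change in one stage.

You need one convention for what comes next: the charges are IAO charges and the bond orders are of Wiberg's kind, in the IAO basis. Look at the two carbons of the breaking bond. You read 0.00 e on C6 at the reactant end of the path and then -0.02 e on C6 at the transition state. For the carbonyl carbon you read 0.36 e on C5 at the reactant end of the path and then 0.37 e on C5 at the transition state.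

How far have the bonds come? You find a C6-C5 bond order of 0.42, and C6-C5 has made 56% of its change in bond order. The three other bonds show a C6-C9 bond order of 1.31, a C2-C9 bond order of 1.34 and a C5-C2 bond order of 1.29. Now step back and take the saddle point as a whole. The blind forecast that the transition state would be central holds: the transition state is central.

That leaves the energies: energies are given in electronic energy at B3LYP-D3(BJ)/def2-SVP in the gas phase, unless something else is named, and a barrier is counted from the minimum at the reactant end of the path. Over the whole step the calculation gives a reaction energy of -3.2 kcal/mol in electronic energy between the minima at the two ends of the path at B3LYP-D3(BJ)/def2-SVP in the gas phase. And how high is the pass between the two ends? This opening has a barrier of 26.3 kcal/mol in electronic energy above the minimum at the reactant end of the path at B3LYP-D3(BJ)/def2-SVP in the gas phase. The blind forecast of 27.0 kcal/mol for the barrier in electronic energy above the minimum at the reactant end of the path at B3LYP-D3(BJ)/def2-SVP in the gas phase came out 0.7 kcal/mol too high, which counts as a hit.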